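`c1ccc([C:1]2=[N:8][C@@H:5](c3ncco3)[CH2:3]2)cc1`

The C3-C5 bond breaks, C3-C1 rises to a double bond, N8-C5 rises to a double bond, and C1-N8 drops to a single bond. These four changes make up the whole account of the bonds as drawn, and they involve the atoms C1, C3, C5 and N8. With those atoms labelled, the reaction reads `c1ccc([C:1]2=[N:8][C@@H:5](c3ncco3)[CH2:3]2)cc1>>c1ccc([C:1](/[N:8]=[CH:5]/c2ncco2)=[CH2:3])cc1`.

The reactant is `c1ccc(C2=N[C@@H](c3ncco3)C2)cc1`, a nitrogen heterocycle carrying two aromatic substituents. Its central ring has four atoms, three of carbon and one of nitrogen, and holds one carbon-nitrogen double bond. In labelled form the reactant is `c1ccc([C:1]2=[N:8][C@@H:5](c3ncco3)[CH2:3]2)cc1`. C1 carries the phenyl group and is joined within the ring to N8 and C3. N8 has no substituent and is joined to C1 and C5. C3 is a methylene carbon, with two hydrogens and no other group, and it links C1 and C5. C5 is the stereocentre of the molecule: it carries one hydrogen and an oxazole ring, attached through the oxazole carbon that lies between that ring's nitrogen and oxygen. The oxazole therefore stands directly on one end of the bond that is lost, while the phenyl group stands on C1, the neighbour of the other end.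

The product is `C=C(/N=C/c1ncco1)c1ccccc1`, or `c1ccc([C:1](/[N:8]=[CH:5]/c2ncco2)=[CH2:3])cc1` with its labels. It is an open chain, and the central ring of the reactant is gone. The chain runs from C3 through C1 and N8 to C5. C3 is now a terminal methylene group. The phenyl group remains on C1, and N8 still has no substituent. C5 keeps its hydrogen and its oxazole ring, and it is no longer a stereocentre. The phenyl and oxazole rings themselves are unchanged as drawn.

As drawn, this reaction is a four-electron ring opening of a 1-azetine; a card of that class is counted over 34 such reactions that we have computed ourselves, each with a path that joins its two ends; all of them are computed here along the path that forms the new stereogenic double bond in the (E) form, and start from a 2-phenyl-1-azetine with a group at position 4 or a 1-azetine with a group at position 3. Energies are electronic energies at ωB97M-V/def2-TZVP//B3LYP-D3(BJ)/def2-SVP in the gas phase; a barrier counts from the minimum at the reactant end of the path. Eight of ten barriers of the card lie between 27.8 kcal/mol and 36.4 kcal/mol; the median is 33.6 kcal/mol. As an estimate for a member left out, the median of the others has a mean absolute error of 2.9 kcal/mol; for 41% of the members it lies within two kcal/mol. Made without this reaction, the estimate is 33.4 kcal/mol. Calculated, the barrier is 34.1 kcal/mol. Against the card's middle eight tenths this barrier lies inside the span. The estimate came out 0.7 kcal/mol too low, a miss smaller than the card's mean error of 2.9 kcal/mol. At the saddle point, C3-C5: between 2.08 Å and 2.12 Å in eight of ten of the card's reactions, 2.10 Å by the card's estimate, 2.11 Å in the calculation. As judged by how far its bonds have changed, the saddle point is central.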